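`O=[N+]([O-])c1cccc([C@H:9]2[CH:1]=[CH:2][CH2:3][S@:7](=O)[O:4]2)c1>>O=[N+]([O-])c1cccc(/[CH:9]=[CH:1]/[CH:2]=[CH2:3])c1.O=[S:7]=[O:4]`

`O=[S@:7]1[CH2:3][CH:2]=[CH:1][C@H:9](c2ncco2)[O:4]1>>O=[S:7]=[O:4].c1coc(/[CH:9]=[CH:1]/[CH:2]=[CH2:3])n1`

The pair shown is made of two reactions of a single class: from left to right as drawn, a retro-hetero-Diels-Alder loss of sulfur dioxide from a sultine to a diene each time.

The 3-nitrophenyl member and the oxazol-2-yl member both start from a six-membered ring that runs C9, C1, C2, C3, S7, O4 and back to C9, with a double bond between C1 and C2 and one further oxygen on S7, outside the ring. That single molecule is the whole left-hand side of each reaction. Each right-hand side holds two molecules: sulfur dioxide, built from S7, O4 and the outer oxygen, and an open chain of the four carbons C9, C1, C2 and C3, the diene. The bond changes are the same in both members. Two bonds break, C3-S7 and C9-O4. C3-C2 rises to a double bond, and so does C1-C9, while C2-C1 drops to a single bond. O4-S7 rises to a double bond.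

The one group that is changed stands on C9. In the 3-nitrophenyl member it is a benzene ring with a nitro group meta to the point of attachment; in the oxazol-2-yl member it is an oxazole ring, bound through the carbon between its oxygen and its nitrogen. On the left-hand side, C9 carries this group beside O4 and C1. On the right-hand side, C9 is the end of the diene that carries the group, double-bonded to C1. The group therefore sits directly on an atom whose bonds change, on both sides of each reaction.

Lower means more negative or less positive, and a lower member is named only where the two differ by more than 1.0 kcal/mol; the four reaction energies are electronic energies, computed for the gas phase; the structures of reactants and products were optimised once, at B3LYP-D3(BJ)/def2-SVP, and both levels use them; both reaction energies are defined alike: the difference between the separate, relaxed molecules of the two sides, with the left-hand side subtracted.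

At B3LYP-D3(BJ)/def2-SVP the reaction energy of the 3-nitrophenyl member is 9.3 kcal/mol and that of the oxazol-2-yl member 6.0 kcal/mol; the oxazol-2-yl member's reaction energy is the lower of the two, by 3.3 kcal/mol.

The 3-nitrophenyl member's reaction energy at B3LYP-D3(BJ)/def2-TZVP amounts to -0.8 kcal/mol, the oxazol-2-yl member's to -4.4 kcal/mol, so that the oxazol-2-yl member lies 3.6 kcal/mol lower.

On paper, the oxazol-2-yl member's reaction forwards and the 3-nitrophenyl member's backwards add up to an exchange, whose energy is the oxazol-2-yl member's reaction energy less the 3-nitrophenyl member's.

On going from B3LYP-D3(BJ)/def2-SVP to B3LYP-D3(BJ)/def2-TZVP the reaction energy of the 3-nitrophenyl member shifts by -10.1 kcal/mol, the one of the oxazol-2-yl member by -10.4 kcal/mol; the difference between the two changes by 0.3 kcal/mol, from -3.3 kcal/mol to -3.6 kcal/mol.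

Within the class (240 counted pairs from 221 reactions), the median sizes are 10.9 kcal/mol for the shift of a reaction energy and 0.2 kcal/mol for the change of a difference; in eight pairs out of ten the change stays at 0.6 kcal/mol or less; a lower member is named at B3LYP-D3(BJ)/def2-SVP in 132 pairs; at B3LYP-D3(BJ)/def2-TZVP that member stays lower in 117, gives way in none, and the call is too close in 15; this pair was itself counted.

In the case of one more pair from this class, take the difference as it stands at B3LYP-D3(BJ)/def2-SVP and use that value at B3LYP-D3(BJ)/def2-TZVP: eight pairs out of ten stay within 0.6 kcal/mol; in 117 of the 132 ranked pairs the lower member stays the same; single reaction energies are shifted at least twice as much, 10.9 kcal/mol against 0.2 kcal/mol in the median; the counts compare one setting with the other and give no verdict on either level.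

Held against that rule, this pair's difference changes by 0.3 kcal/mol, within the rule's 0.6 kcal/mol; at B3LYP-D3(BJ)/def2-SVP as at B3LYP-D3(BJ)/def2-TZVP, the lower reaction energy belongs to the oxazol-2-yl member.

How often such an estimate holds was counted on some computed cases of the class; for further cases it may hold less often.

On the same geometries ωB97M-V/def2-TZVP gives reaction energies of +6.1 kcal/mol for the 3-nitrophenyl member and +3.2 kcal/mol for the oxazol-2-yl member. Whether each step is uphill or downhill therefore depends on the level.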